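Notes to self on this step. The forecaster had the structures, the bonds that change, the level and the medium, and it had no number from the calculation.

The step as drawn: `[CH2:8]=[NH+:4][CH2-:7].CC(=O)N(C)[CH:2]=[CH2:9]>>CC(=O)N(C)[C@H:2]1[CH2:7][NH:4][CH2:8][CH2:9]1`.

The step drawn here, read from left to right, is a 1,3-dipolar cycloaddition of an azomethine ylide to an alkene.

Partner A is `[CH2:8]=[NH+:4][CH2-:7]`, which bears N4, C7 and C8, and partner B is `[CH2:9]=[CH:2]N(C)C(C)=O`, which bears C2 and C9.

Partner A has N4 in the middle, double-bonded to C8 and single-bonded to C7, with the formal positive charge on N4 and the formal negative charge on C7. Partner B has the double bond C9-C2. C2 bears the amide nitrogen, which also carries a methyl group and an acetyl group, and C9 is the bare methylene end. In the drawn product C8-C9 and C7-C2 are new bonds, C8-N4 and C9-C2 each drop to a single bond, and the new ring has five atoms: C2, C7, N4, C8 and C9.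

The forecaster reasoned that partner A would be a very reactive dipole, with a high-lying filled orbital and no group on either end to stabilise the anion. It judged that the amide nitrogen on C2 would raise the filled orbital of partner B, and that this would help little in a reaction driven by the filled orbital of partner A. The barrier should then stand somewhat above the one toward an electron-poor alkene, and the reactivity of partner A should still keep it moderate. It expected the two new bonds to differ at the transition state. The forecaster reasoned that C9 would have the larger coefficient in the filled orbital of partner B and that C2 would carry the amide group, so the new bond at C9 should be the shorter one. The forecaster concluded that the transition state should lie early, since both contacts should stay long next to the final single bonds and the step should be strongly exothermic.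

Now the height of the step. The setting, unless another is named: electronic energy, ωB97X-D/def2-TZVP//B3LYP-D3(BJ)/def2-SVP, the gas phase, with a barrier measured from the separated molecules. Between the two ends of the step stands a -66.9 kcal/mol reaction energy in electronic energy between the separate, relaxed molecules of the two sides at ωB97X-D/def2-TZVP//B3LYP-D3(BJ)/def2-SVP in the gas phase. For the climb, the calculation arrives at a barrier that comes to 4.7 kcal/mol in electronic energy above the separated molecules at ωB97X-D/def2-TZVP//B3LYP-D3(BJ)/def2-SVP in the gas phase. The blind forecast of 14.0 kcal/mol for the barrier in electronic energy above the separated molecules at ωB97X-D/def2-TZVP//B3LYP-D3(BJ)/def2-SVP in the gas phase lies 9.3 kcal/mol over the calculated value.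

Take the new bond at C9. The optimised structure has C8-C9 measuring 2.44 Å at the transition state, with C8-C9 measuring 1.55 Å at the product end of the path for comparison. The blind forecast of 2.15 Å for C8-C9 at the transition state is 0.29 Å shorter than the calculated value.

At C2 the structure has C7-C2 measuring 2.52 Å, set beside C7-C2 measuring 1.57 Å at the product end of the path. The blind forecast of 2.35 Å for C7-C2 at the transition state is 0.17 Å shorter than the calculated value.

What the partners pay to reach that geometry comes next. The electronic distortion energy of partner B at B3LYP-D3(BJ)/def2-SVP in the gas phase, 14.5 kcal/mol, is larger than that of partner A, 7.3 kcal/mol. Against that stands an electronic interaction energy of -21.9 kcal/mol between the two distorted partners at the transition state at B3LYP-D3(BJ)/def2-SVP in the gas phase.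

Then the frontier orbitals. The calculation places the HOMO of partner A at -4.3 eV at B3LYP-D3(BJ)/def2-SVP and the LUMO of partner B at -0.1 eV at B3LYP-D3(BJ)/def2-SVP. The gap from the HOMO of partner B to the LUMO of partner A at B3LYP-D3(BJ)/def2-SVP, 6.1 eV, is larger than the gap from the HOMO of partner A to the LUMO of partner B at B3LYP-D3(BJ)/def2-SVP, 4.2 eV.

A note on conventions: the bond orders are of Wiberg's kind, in the IAO basis and the charges are IAO charges, at B3LYP-D3(BJ)/def2-SVP. Charge flow at the saddle point: partner A has given up 0.14 e of charge at the transition state, and partner B has taken up 0.14 e of charge at the transition state.

Now how far the bonds have come. In the forming pair the structure shows a bond order of 0.27 for C8-C9 at the transition state and a bond order of 0.23 for C7-C2. Among the old bonds it has a bond order of 1.65 for C9-C2 and a bond order of 1.37 for C8-N4. At the transition state, C8-C9 and C7-C2 are about equally far along. The path runs in one stage. The two forming bonds have made 25% of their change in bond order on average at the transition state. The blind forecast that the transition state would be early holds: this is an early transition state.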